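The step starts from one molecule with all its reacting atoms in it and ends with two: `CC(=O)[C@:2](C)([CH3:7])[N+:3](C)(C)[O-:9]>>CC(=O)[C:2](C)=[CH2:7].C[N:3](C)[OH:9]`. The step drawn here, read from left to right, is a Cope elimination.

On the left stands the amine oxide `CC(=O)[C:2](C)([CH3:7])[N+:3](C)(C)[O-:9]`. N3 holds two methyl groups beside O9 and C2, and the drawing puts a positive formal charge on N3 and a negative formal charge on O9. C2, the carbon on the other end of the bond to N3, also bears an acetyl group, a methyl group and C7. C7 is a second methyl carbon on C2, and H7 is one of its three hydrogens.

On the right stand two neutral molecules. One is the unsaturated ketone `[CH2:7]=[C:2](C)C(C)=O`, in which C7 is the methylene end of a double bond to C2. The other is the hydroxylamine `C[N:3](C)[OH:9]`, in which O9 carries the former H7.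

Two bonds break: C2-N3 and C7-H7. One new bond forms, H7-O9. C7-C2 rises to a double bond. Both formal charges of the left side are absent on the right.

The transition state has the s-trans shape: the oxygen of the carbonyl group on C2 lies on the side of its bond to C2 away from the forming double bond C7-C2.

A single level serves throughout, B3LYP-D3(BJ)/def2-SVP in the gas phase, for geometries and harmonic frequencies too; the class is one in which one molecule becomes two; the two reaction energies told here are taken between the separate, relaxed molecules of the two sides, as the product side's energy less the reactant side's. In electronic energy the reaction energy is 3.1 kcal/mol, with zero-point energy -0.1 kcal/mol: this step's correction comes to -3.2 kcal/mol. Every vibration keeps some energy even at absolute zero, its zero-point energy; where one molecule splits, some of its vibrations turn into translation and rotation of the two parts, which takes from the product side's zero-point energy. Over all 8,144 computed steps in which one molecule becomes two, whatever their class, none larger than 24 non-hydrogen atoms, the correction has a median of -3.8 kcal/mol, and four in five lie between -5.0 kcal/mol and -2.4 kcal/mol; for a step whose class is not counted, that gives: electronic reaction energy less 3.8 kcal/mol, margin 1.4 kcal/mol. For the 66 steps counted in this class alone the correction has a median of -4.0 kcal/mol and spans -4.3 kcal/mol to -3.6 kcal/mol in four cases of five; this step's own correction lies over that range. The finer rule puts the reaction energy with zero-point energy of a further step of the class at its electronic reaction energy less 4.0 kcal/mol, margin 0.4 kcal/mol, as far as that range reaches from the median; such a margin covers the correction alone and says nothing of how accurate either reaction energy is. On this step the coarser rule gives -0.7 kcal/mol against -0.1 kcal/mol computed: 0.6 kcal/mol apart, inside the coarser rule's margin of 1.4 kcal/mol. With the class's median instead, 3.1 kcal/mol less 4.0 kcal/mol makes -0.9 kcal/mol, 0.8 kcal/mol away from the computed -0.1 kcal/mol, outside the class's margin of 0.4 kcal/mol; here the coarser rule comes nearer.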